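`c1coc([C@@:3]23[CH:10]=[CH:2][C@@H:1]([CH:9]=[CH:4]2)[CH2:7][CH2:5]3)c1>>c1coc(-[c:3]2[cH:10][cH:2][cH:1][cH:9][cH:4]2)c1.[CH2:7]=[CH2:5]`

`N#Cc1cccc([C@@:3]23[CH:10]=[CH:2][C@@H:1]([CH:9]=[CH:4]2)[CH2:7][CH2:5]3)c1>>N#Cc1cccc(-[c:3]2[cH:10][cH:2][cH:1][cH:9][cH:4]2)c1.[CH2:7]=[CH2:5]`

The two reactions shown share their class: either one, taken from left to right as drawn, is a retro-Diels-Alder loss of an alkene from a bicyclooctadiene to an arene.

Both the 2-furyl member and the 3-cyanophenyl member start from the same kind of bicyclic carbon frame: C3 and C1 are the bridgeheads, tied to each other by three two-carbon bridges. C10 and C2 make up one bridge and C4 and C9 another, each with a double bond, while C5 and C7 make up the saturated third. The right-hand side of each reaction holds two molecules: a benzene ring carrying the group, and ethene.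

Two bonds of the left-hand side are gone on the right: C3-C5 and C1-C7. No two atoms are newly joined. C7-C5 rises to a double bond, and those two carbons are the ethene. C3, C10, C2, C1, C9 and C4 make up the benzene ring. C3-C10, C3-C4, C2-C1 and C1-C9 gain double-bond character, and C10-C2 and C9-C4, plain double bonds on the left-hand side, are ring bonds of the benzene on the right.

The one thing changed from member to member is the group on C3. The 2-furyl member has a five-membered oxygen ring there, joined through the carbon next to the oxygen. The 3-cyanophenyl member has a benzene ring there, with the cyano group two ring bonds from the joining carbon. On the left-hand side that group sits directly on a bridgehead whose bond to C5 breaks; on the right-hand side it sits on C3 of the new benzene ring, para to C1.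

Reaction energies are ranked with their signs, the more negative being the lower, and not ranked at 1.0 kcal/mol or less apart; a reaction energy is, for both members, the difference between the separate, relaxed molecules of the two sides, left-hand side subtracted from right-hand side; the structures of reactants and products were optimised once, at B3LYP-D3(BJ)/def2-SVP, and both levels use them; the four reaction energies are electronic energies, computed for the gas phase.

The 2-furyl member's reaction energy at B3LYP/def2-SVP amounts to -16.6 kcal/mol, the 3-cyanophenyl member's to -15.3 kcal/mol: a difference of 1.3 kcal/mol, and the 2-furyl member lies lower.

For the reaction energy at B3LYP-D3(BJ)/def2-SVP the calculation returns -8.6 kcal/mol for the 2-furyl member and -6.8 kcal/mol for the 3-cyanophenyl member: the 2-furyl member is lower in reaction energy by 1.8 kcal/mol.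

Subtracting the 2-furyl member's reaction energy from the 3-cyanophenyl member's gives the energy of a formal exchange: the 3-cyanophenyl member's reaction forwards, the 2-furyl member's backwards.

On going from B3LYP/def2-SVP to B3LYP-D3(BJ)/def2-SVP the reaction energy of the 2-furyl member shifts by +8.0 kcal/mol, the one of the 3-cyanophenyl member by +8.5 kcal/mol: the difference goes from +1.3 kcal/mol to +1.8 kcal/mol, a change of 0.5 kcal/mol.

From 110 reactions of this class 130 pairs were formed and counted: by size, reaction energies shift by 8.3 kcal/mol in the median and differences change by 0.2 kcal/mol; eight in ten differences change by no more than 1.0 kcal/mol; of 65 pairs with a lower member at B3LYP/def2-SVP, that member is still the lower at B3LYP-D3(BJ)/def2-SVP in 61, the other one in none, and the call is too close in 4; this pair is one of the pairs counted for the class.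

For a pair of the class that was not counted, carry the difference at B3LYP/def2-SVP over unchanged; eight times out of ten the difference at B3LYP-D3(BJ)/def2-SVP lies within 1.0 kcal/mol of that; of the 65 ranked pairs the ranking survives in 61; for a single reaction energy the median shift is 8.3 kcal/mol: at least twice a difference's 0.2 kcal/mol; agreement between the two settings is counted; the accuracy of either level is a separate matter.

The rule, applied to this pair, misses by 0.5 kcal/mol, within the 1.0 kcal/mol allowed; and the 2-furyl member keeps the lower reaction energy from B3LYP/def2-SVP to B3LYP-D3(BJ)/def2-SVP.

How often such an estimate holds was counted on some computed cases of the class; for further cases it may hold less often.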